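On seeing the structures, the forecaster thought of a four-centre loss of dihydrogen from two neighbouring saturated carbons. The reactant `CCO[C@H]1C[C@H:4]1[CH3:3]` is a cyclopropane that carries an ethoxy group on one ring carbon and a methyl group on the next. The methyl carbon is C3 and the ring carbon that bears it is C4. C3-H3 breaks and C4-H4 breaks, H4-H3 forms, and C4-C3 rises to a double bond. The products are `C=C1C[C@@H]1OCC` and `[H][H]`, and the four reacting atoms make up a ring of four at the transition state.

The forecaster reasoned that two strong bonds from carbon to hydrogen would have to stretch before the new bond between the hydrogens could pay anything back. It reasoned that the developing double bond should return only part of the cost. The ethoxy group was thought to be too remote to help at the reacting centres. The barrier was therefore expected to be among the most demanding that a saturated hydrocarbon skeleton can show. The forecaster argued that the step would cost much energy overall and that dihydrogen would need to be close to complete before the double bond existed. The transition state should therefore be late. Both breaking bonds were expected to be strongly stretched there, and the forecaster pictured the bond from the more substituted C4 as the longer of the two.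

The geometry comes before the energies. Each of the breaking bonds starts from an ordinary value, a C4-H4 distance of 1.10 Å at the reactant end of the path and a C3-H3 distance of 1.10 Å. The calculation locates a saddle point with H4-H3 at 1.16 Å and C4-H4 at 1.59 Å and C3-H3 at 1.55 Å at the transition state, and the free dihydrogen shows an H4-H3 distance of 0.76 Å at the product end of the path. For the electronic picture, the charges are IAO charges and the bond orders are of Wiberg's kind, in the IAO basis, at B3LYP-D3(BJ)/def2-SVP. By these bond orders, C4-H4 has covered 70% of the way to its product bond order at the transition state, and C3-H3 has covered 79% of the way to its product bond order. For the new bond, H4-H3 has covered 15% of the way to its product bond order. Over the whole set, the three forming and breaking bonds have made 55% of their change in bond order on average. The two hydrogens differ in charge at the saddle point: the calculation gives -0.18 e on H4 and 0.31 e on H3. As for the course of the reaction, the path has a single stage.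

The height of the saddle point is the remaining question, and energies are given in electronic energy at M06-2X/def2-TZVP//B3LYP-D3(BJ)/def2-SVP in the gas phase, unless something else is named, and a barrier is counted from the minimum at the reactant end of the path. The calculation gives a barrier of 126.8 kcal/mol in electronic energy above the minimum at the reactant end of the path at M06-2X/def2-TZVP//B3LYP-D3(BJ)/def2-SVP in the gas phase. For the whole step it gives a reaction energy of 47.8 kcal/mol in electronic energy between the minima at the two ends of the path at M06-2X/def2-TZVP//B3LYP-D3(BJ)/def2-SVP in the gas phase.

The verdicts can now be taken item by item. On the bond from the ring carbon: the blind forecast of 1.58 Å for C4-H4 at the transition state came out 0.01 Å too short, which counts as a hit. On the bond from the methyl carbon: the forecast of 1.50 Å for C3-H3 came out 0.05 Å too short, which counts as a hit. On the position of the saddle point: the blind forecast that the transition state would be late does not hold: the transition state is central. On the barrier: the blind forecast of 110.0 kcal/mol for the barrier in electronic energy above the minimum at the reactant end of the path at M06-2X/def2-TZVP//B3LYP-D3(BJ)/def2-SVP in the gas phase came out 16.8 kcal/mol too low.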